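Which atoms of the two molecules in this step join, and which bonds does the drawing change? In the ketene `C1CCC([C:2]([CH:9]=[C:5]=[O:1])=[O:7])C1`, a cyclopentyl group sits on the ketone carbon C2, and a single hydrogen sits on C9, the carbon next to the ketene carbon C5. In the ketone `C[C:10](C(F)(F)F)=[O:6]`, a methyl group and a trifluoromethyl group sit on the carbonyl carbon C10. The one molecule on the product side is `C[C@:10]1(C(F)(F)F)[O:7][C:2](C2CCCC2)=[CH:9][C:5](=[O:1])[O:6]1`. The step drawn here, read from left to right, is a [4+2] cycloaddition of an alpha-oxoketene with a carbonyl compound to a 1,3-dioxin-4-one. Two bonds form. O7-C10 joins the oxygen of the ketone group in the ketene to the carbonyl carbon of the trifluoromethyl ketone. C5-O6 joins the ketene carbon to the carbonyl oxygen of the same ketone. Each of these bonds links the two molecules, and a six-membered ring closes. Three double bonds of the reactant side are gone: O7-C2 drops to a single bond, C10-O6 drops to a single bond, and C9-C5 drops to a single bond. C2-C9 rises to a double bond, the one carbon-carbon double bond of the new ring. No connection between two atoms is lost. C10 becomes a stereocentre, and the product is drawn with one configuration at that carbon. Energies, geometries and harmonic frequencies alike come from B3LYP-D3(BJ)/def2-SVP, gas phase; throughout this class two molecules become one; the two reaction energies told here are taken between the separate, relaxed molecules of the two sides, as the product side's energy less the reactant side's. The electronic reaction energy of this step, -33.9 kcal/mol, becomes -29.3 kcal/mol with zero-point energy: the correction amounts to +4.6 kcal/mol. Every vibration keeps some energy even at absolute zero, its zero-point energy; where two molecules join, part of their translation and rotation turns into new vibrations, which add to the product side's zero-point energy. Leaving the class aside and counting all 22,029 computed steps in which two molecules become one, none larger than 28 non-hydrogen atoms, the corrections centre on a median of +4.5 kcal/mol, with four in five between +3.4 kcal/mol and +5.6 kcal/mol; so a step of no known class is estimated by its electronic reaction energy plus 4.5 kcal/mol, with 1.1 kcal/mol as the margin. That margin comes from the classes counted, most of them cycloadditions, and holds less often outside them. The 473 steps counted for this class have their median correction at +5.1 kcal/mol, and four in five of the corrections lie between +4.4 kcal/mol and +6.4 kcal/mol; this step's own correction lies inside that range. For a further step of the class: add 5.1 kcal/mol to its electronic reaction energy to obtain the one with zero-point energy; margin 1.3 kcal/mol, that range's farthest reach from its median; such a margin covers the correction alone and says nothing of how accurate either reaction energy is. For this step the count of molecules alone leads to -29.4 kcal/mol, the calculation to -29.3 kcal/mol: a gap of 0.1 kcal/mol, inside the count's margin of 1.1 kcal/mol. Worked with the class's median, -33.9 kcal/mol plus 5.1 kcal/mol comes to -28.8 kcal/mol, 0.5 kcal/mol from the computed -29.3 kcal/mol, inside the class's margin of 1.3 kcal/mol; on this step the rule by the count of molecules is the closer of the two.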